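Question: how does the allyl group of `[CH2:13]=[CH:7][CH2:10][O:5][c:9]1[cH:12][cH:11][cH:8][c:2](Cl)[cH:6]1` move from oxygen to the ring carbon C6, and how high is the climb on the way to `C=CC[C@H]1C(=O)C=CC=C1Cl`?

The structures as drawn give the starting point. The ether oxygen O5 sits on ring carbon C9 and carries an allyl chain that runs from the methylene carbon C10 through C7 to the terminal carbon C13. C6 is the ring carbon next to C9, and its other neighbour, C2, bears the chlorine. With labels the step is `Cl[c:2]1[cH:8][cH:11][cH:12][c:9]([O:5][CH2:10][CH:7]=[CH2:13])[cH:6]1>>Cl[C:2]1=[CH:8][CH:11]=[CH:12][C:9](=[O:5])[C@@H:6]1[CH2:13][CH:7]=[CH2:10]`. Two changes define it: O5-C10 breaks and C6-C13 forms. Around them the drawn bonds shift. C9-O5 rises to a double bond, and C10-C7 rises to a double bond, while C7-C13 drops to a single bond. The reacting atoms O5, C10, C7, C13, C6 and C9 form a ring of six atoms at the transition state, in a chair shape. The product keeps a hydrogen on C6, so the six-membered carbon ring is now a dienone.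

What would one expect from the structures alone? The forecaster reasoned that giving up the delocalised ring should make the barrier exceed that of a purely aliphatic rearrangement of this kind. It thought that the chlorine next to C6 would press on the incoming allyl end, and that its pull on the ring electrons would make C6 a weaker partner for C13. The forecaster argued that the growing carbonyl character at O5 and the allylic position of C10 would ease the cleavage, so that the breaking bond should run ahead of the forming one. The forecaster judged that a product less stable than the reactant would be balanced by a ring still largely delocalised at the saddle point, which should put the transition state in the middle. With one transition state and no intermediate, it expected a single stage.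

Now the path itself. On conventions, energies are given in electronic energy at B3LYP-D3(BJ)/def2-SVP in the gas phase, unless something else is named, and a barrier is counted from the minimum at the reactant end of the path; the bond orders are of Wiberg's kind, in the IAO basis. Near the reactant end, the things to look at are the gap between C6 and C13 and the length of the ether bond: 2% into the stretch of the path in which the bonds change, the electronic energy at B3LYP-D3(BJ)/def2-SVP in the gas phase stands at 12.2 kcal/mol above the minimum at the reactant end of the path; C6-C13 is 2.62 Å long (bond order 0.04), O5-C10 is 1.48 Å long (0.88). At the top, the calculation gives a barrier of 32.5 kcal/mol in electronic energy above the minimum at the reactant end of the path at B3LYP-D3(BJ)/def2-SVP in the gas phase. Beside it stands a barrier of 39.8 kcal/mol in electronic energy above the minimum at the reactant end of the path at M06-2X/def2-TZVP//B3LYP-D3(BJ)/def2-SVP in the gas phase. On the height, the blind forecast of 34.0 kcal/mol for the barrier in electronic energy above the minimum at the reactant end of the path at B3LYP-D3(BJ)/def2-SVP in the gas phase came out 1.5 kcal/mol too high, which counts as a hit.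

Where on the path does the top lie? According to the calculation, the transition state lies at 54% of the stretch of the path in which the bonds change. On that position, the blind forecast that the transition state would be central holds: judged by how far the bond changes have come, the transition state is central.

Do the two bonds change together? For the ether bond the calculation finds that O5-C10 reaches half of its change at 40% of the stretch of the path in which the bonds change. For the new carbon-carbon bond, C6-C13 reaches half of its change at 62% of that stretch. On the sequence, the blind forecast that O5-C10 would change before C6-C13 along the path holds: along the path O5-C10 changes before C6-C13. On the shape of the path, the forecast that the path would run in one stage holds: the path has a single stage.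

What remains is to look at the same two distances near the product end, where 96% into the stretch of the path in which the bonds change, the electronic energy at B3LYP-D3(BJ)/def2-SVP in the gas phase stands at 18.0 kcal/mol above the minimum at the reactant end of the path; C6-C13 is 1.66 Å long (bond order 0.86), O5-C10 is 2.46 Å long (0.05).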